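The question is how the step `C[C:4](=O)[C@@:7]1(N)[CH2:2][C@@H:5]1C>>C[C:4](=O)[CH2:2]/[C:7](N)=[CH:5]/C` runs: which bonds change, in what sequence, where the transition state lies and what its height is.

The reactant is a three-membered ring of C7, C2 and C5. C7 carries two groups, the amino group and an acetyl group, and it bears no hydrogen. The carbonyl carbon of that acetyl group is C4, which stands between a methyl group and the carbonyl oxygen. Next to C7 in the ring lie C2, a methylene, and C5, which carries a methyl group and one hydrogen. In the drawn product the three-membered ring is gone. The acetyl group now sits on C2, C2 stays attached to C7, and C7 keeps its amino group. C5 keeps its methyl group and its hydrogen.

Comparing the two drawings, C2-C4 forms, C7-C4 breaks, C5-C2 breaks, and C7-C5 rises to a double bond. The acetyl group thus moves from C7 to its neighbour C2, and the ring opens in the same step.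

From the structures one would expect the amino group on C7 to direct the event. The forecaster reasoned that positive character would build at C7 as C4 began to bridge toward C2. It expected the nitrogen lone pair to stabilise that character and the carbonyl oxygen to carry the complementary negative charge. The migration should therefore come first, with C2-C4 forming as C7-C4 lengthens. The forecaster judged C5-C2 to be activated by neither substituent, and it expected that bond to break only once the acyl group had largely arrived at C2. At that stage C7 should want to flatten into the alkene with C5. The forecaster concluded that the path would run in two stages through a single transition state, with the ring opening on the far side of it. The forecaster judged the transition state to sit midway along the migration coordinate, which would make it central. The forecaster reasoned that the shift would have to distort the ring and partly sever a strong carbon-carbon bond, and that only limited charge stabilization would be on offer.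

Three matters are left for the calculation: the place of the saddle point, its height, and the ordering of the bond changes. For the numbers that follow, the level is B3LYP-D3(BJ)/def2-SVP in the gas phase and the energies are given in electronic energy, unless something else is named; a barrier is counted from the minimum at the reactant end of the path. By bond order is meant the Wiberg bond order in the IAO basis, by charge the IAO charge.

Three bonds are to be watched along the path: C2-C4, C7-C4 and C5-C2. 1% into the stretch of the path in which the bonds change, the electronic energy at B3LYP-D3(BJ)/def2-SVP in the gas phase stands at 25.1 kcal/mol above the minimum at the reactant end of the path; C2-C4 is 2.19 Å long (bond order 0.18), C7-C4 is 1.47 Å long (1.02), C5-C2 is 1.49 Å long (0.99).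

Where on this stretch does the saddle point lie? The transition state comes at 71% of the stretch of the path in which the bonds change. The blind forecast that the transition state would be central does not hold: judged by how far the bond changes have come, the transition state is late.

What is the state of the bonds at that point? C2-C4 is further along than C7-C4 at the transition state, and C2-C4 is further along than C5-C2 at the transition state.

How high does the saddle point stand? The calculation gives a barrier in electronic energy above the minimum at the reactant end of the path at B3LYP-D3(BJ)/def2-SVP in the gas phase that comes to 64.9 kcal/mol. Beside that barrier the second level sets a barrier in electronic energy above the minimum at the reactant end of the path at ωB97M-V/def2-TZVP//B3LYP-D3(BJ)/def2-SVP in the gas phase that comes to 65.4 kcal/mol. On the height of the climb, the blind forecast of 42.0 kcal/mol for the barrier in electronic energy above the minimum at the reactant end of the path at B3LYP-D3(BJ)/def2-SVP in the gas phase came out 22.9 kcal/mol too low.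

Next comes the sequence of the bond changes. C2-C4 is half changed at 25% of the stretch of the path in which the bonds change. On the same scale, C5-C2 is half changed at 66% of that stretch, and C7-C4 is half changed at 78% of that stretch. Along the path C7-C4 lags behind C2-C4. The forecast that C7-C4 would give way as C2-C4 formed, ahead of the ring opening, does not hold. Concerning the making of the new bond and the opening of the ring, the blind forecast that C2-C4 would change before C5-C2 along the path holds: along the path C2-C4 changes before C5-C2.

The shape of the path is the remaining matter. The forecast that the path would run in two stages does not hold: along the path the bonds change in one stage.

The closing look goes to the same three bonds, near the far edge of the stretch in which they change. 99% into the stretch of the path in which the bonds change, the electronic energy at B3LYP-D3(BJ)/def2-SVP in the gas phase stands at 42.1 kcal/mol above the minimum at the reactant end of the path; C2-C4 is 1.45 Å long (bond order 1.03), C7-C4 is 2.01 Å long (0.19), C5-C2 is 2.32 Å long (0.06). The point at 99% of that stretch is not the path's end: its energy stands 51.3 kcal/mol above the minimum at the product end of the path. The step has a reaction energy of -9.2 kcal/mol in electronic energy between the minima at the two ends of the path at B3LYP-D3(BJ)/def2-SVP in the gas phase.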